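`C1C[C:7](=[O+:2][O-:3])C1.CCC(C)(C)[SH:5]`

C7-S5, O3-H5 and S5-H5 are the bonds to settle in `C1C[C:7](=[O+:2][O-:3])C1.CCC(C)(C)[SH:5]>>CCC(C)(C)[S:5][C:7]1([O:2][OH:3])CCC1`: which of them have to be made, and which broken?

As drawn, from left to right, this step is an addition of the S-H bond of a single thiol molecule across a carbonyl oxide, computed in the gas phase.

What are the two molecules on the left? One is the carbonyl oxide `[O-:3][O+:2]=[C:7]1CCC1`, built on a four-membered ring of carbon atoms. Its atoms C7, O2 and O3 form a chain, drawn with a double bond C7-O2, a formal positive charge on O2 and a formal negative charge on O3. The other is the thiol `CCC(C)(C)[SH:5]`, whose sulfur S5 bears H5 and a tertiary alkyl group of five carbons.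

What stands on the right? A single molecule, `CCC(C)(C)SC1(OO)CCC1`, in which one carbon carries both a sulfur substituent and a hydroperoxide group.

Which bonds are new, and which are gone? C7-S5 forms and joins the two molecules. O3-H5 forms as well, and S5-H5 breaks: H5, bonded to sulfur on the left, is bonded to the end oxygen on the right. C7-O2 drops to a single bond.

What has become of the reacting atoms? C7 has three bonded neighbours on the left and four on the right. O2 and O3 carry no formal charge on the right, and S5 is a sulfur with two bonds to carbon.

The class is one in which two molecules become one; geometries, harmonic frequencies and energies are all computed at B3LYP-D3(BJ)/def2-SVP in the gas phase; a reaction energy here is the product side's energy less the reactant side's, taken between the separate, relaxed molecules of the two sides; free energies are for ideal gases at 298.15 K, each species at 1 atm; the entropy term of a correction is minus that temperature times the change of entropy, so a loss of entropy gives it a plus sign. In electronic energy the reaction energy is -47.1 kcal/mol, in free energy -28.8 kcal/mol: this step's correction comes to +18.3 kcal/mol. +14.1 kcal/mol is the entropy term by itself: two freely moving molecules have become one, which trades translation and rotation for vibration; zero-point energy and thermal enthalpy make up the other +4.2 kcal/mol of the correction.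

Over all 30,148 computed steps in which two molecules become one, whatever their class, none larger than 28 non-hydrogen atoms, the corrections centre on a median of +18.1 kcal/mol, with four in five between +16.0 kcal/mol and +19.8 kcal/mol; where no class is known, the rule by the count of molecules serves: add 18.1 kcal/mol to the electronic reaction energy and keep a margin of 2.1 kcal/mol. That count is mostly of cycloadditions, though, and a whole class of any kind can lie outside its margin, often at about 15 kcal/mol.

In this one class 92 steps are counted: median correction +17.8 kcal/mol, four fifths of them between +17.0 kcal/mol and +19.1 kcal/mol; the step told here stands inside that range. On a further step of the class the estimate of the reaction energy in free energy is its electronic reaction energy plus 17.8 kcal/mol, with a margin of 1.3 kcal/mol, that range's farthest reach from its median, which covers at least four in five of the counted steps; neither margin says how accurate a reaction energy is at this level: each measures the spread of the correction.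

Worked on this step, the rule by the count of molecules gives -29.0 kcal/mol; the calculation has -28.8 kcal/mol; the two lie 0.2 kcal/mol apart, inside the count's margin of 2.1 kcal/mol. The class's rule on this step: -47.1 kcal/mol plus 17.8 kcal/mol gives -29.3 kcal/mol, which lies 0.5 kcal/mol from the computed -28.8 kcal/mol, inside the class's margin of 1.3 kcal/mol; here the rule by the count of molecules comes nearer.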